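I read the drawing first: `C[C:10]1=[CH:4][CH2:9][C:2](c2cccc(Cl)c2)=[CH:5][CH2:3]1>>C[c:10]1[cH:4][cH:9][c:2](-c2cccc(Cl)c2)[cH:5][cH:3]1.[H][H]`. The ring of the reactant has six carbons. C9 and C3 are its two methylene carbons, and no bond joins them. C9 holds H9 and sits next to C4 and C2. C2 carries the chlorophenyl ring. C3 holds H3 and sits next to C5 and C10. C10 carries the methyl group. So each substituent stands on a neighbour of a reacting carbon.

Now the bonds. C9-H9 breaks. C3-H3 breaks. H9-H3 forms, and the two hydrogens leave as one molecule. C9-C4, C9-C2, C10-C3 and C3-C5 gain double-bond character, and the product ring has no methylene carbon left. As drawn, from left to right, this step is a loss of dihydrogen from a cyclohexa-1,4-diene to an arene.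

I fix the ground next. The saddle point and the minima on both sides were optimised at B3LYP-D3(BJ)/def2-SVP in the gas phase. Every other level I use is a single point on those geometries. Two things are open. How high is the barrier for this step? And on which side of zero does the reaction energy come out, level by level?

Unless something else is named, an energy here is an electronic energy at B3LYP-D3(BJ)/def2-SVP in the gas phase, and a barrier is counted from the minimum at the reactant end of the path. I start with the level of the geometries. The calculation gives a 46.3 kcal/mol barrier in electronic energy above the minimum at the reactant end of the path at B3LYP-D3(BJ)/def2-SVP in the gas phase. For the two ends I write down a reaction energy of -1.6 kcal/mol in electronic energy between the minima at the two ends of the path at B3LYP-D3(BJ)/def2-SVP in the gas phase.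

I go through the other levels one at a time. What does B3LYP/def2-SVP give on those geometries? The step comes out with a 48.6 kcal/mol barrier in electronic energy above the minimum at the reactant end of the path at B3LYP/def2-SVP//B3LYP-D3(BJ)/def2-SVP in the gas phase. Beside that barrier I note a reaction energy of -1.5 kcal/mol in electronic energy between the minima at the two ends of the path at B3LYP/def2-SVP//B3LYP-D3(BJ)/def2-SVP in the gas phase. In electronic energy in the gas phase, the change from B3LYP-D3(BJ)/def2-SVP to B3LYP/def2-SVP//B3LYP-D3(BJ)/def2-SVP raises the barrier, counted from the minimum at the reactant end of the path, by 2.3 kcal/mol.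

Now I switch to the next level. What barrier stands there? This single point yields a 46.4 kcal/mol barrier in electronic energy above the minimum at the reactant end of the path at PBE0-D3(BJ)/def2-SVP//B3LYP-D3(BJ)/def2-SVP in the gas phase. The ends of the path give a reaction energy of 2.8 kcal/mol in electronic energy between the minima at the two ends of the path at PBE0-D3(BJ)/def2-SVP//B3LYP-D3(BJ)/def2-SVP in the gas phase. In electronic energy in the gas phase, the change from B3LYP-D3(BJ)/def2-SVP to PBE0-D3(BJ)/def2-SVP//B3LYP-D3(BJ)/def2-SVP moves the barrier, counted from the minimum at the reactant end of the path, by 0.1 kcal/mol, which counts as about the same.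

I keep that functional and change the basis set. Here I get a 46.2 kcal/mol barrier in electronic energy above the minimum at the reactant end of the path at PBE0-D3(BJ)/def2-TZVP//B3LYP-D3(BJ)/def2-SVP in the gas phase. Next to it I set a reaction energy of 1.2 kcal/mol in electronic energy between the minima at the two ends of the path at PBE0-D3(BJ)/def2-TZVP//B3LYP-D3(BJ)/def2-SVP in the gas phase. In electronic energy in the gas phase, the change from B3LYP-D3(BJ)/def2-SVP to PBE0-D3(BJ)/def2-TZVP//B3LYP-D3(BJ)/def2-SVP moves the barrier, counted from the minimum at the reactant end of the path, by 0.1 kcal/mol, which counts as about the same.

One more level remains. What does it say of this saddle point? I find a 51.3 kcal/mol barrier in electronic energy above the minimum at the reactant end of the path at ωB97X-D/def2-SVP//B3LYP-D3(BJ)/def2-SVP in the gas phase. For the two ends I note a reaction energy of 2.8 kcal/mol in electronic energy between the minima at the two ends of the path at ωB97X-D/def2-SVP//B3LYP-D3(BJ)/def2-SVP in the gas phase. In electronic energy in the gas phase, the change from B3LYP-D3(BJ)/def2-SVP to ωB97X-D/def2-SVP//B3LYP-D3(BJ)/def2-SVP raises the barrier, counted from the minimum at the reactant end of the path, by 5.0 kcal/mol.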